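Which bonds have to be made and broken in `C/[N:1]=[N+:8](\C)[N-:9]C(=O)C(F)(F)F.CS[C:6]#[C:4]C>>CS[C:6]1=[C:4](C)[N:9](C(=O)C(F)(F)F)[N:8](C)[N:1]1C`?

Two bonds have to be made, N1-C6 and N9-C4, and as drawn none has to break. The step drawn here, read from left to right, is a 1,3-dipolar cycloaddition of an azimine to an alkyne. The azimine `C/[N:1]=[N+:8](\C)[N-:9]C(=O)C(F)(F)F` is an open chain of three nitrogens, N1, N8 and N9. N1 carries a methyl group and is joined to N8 by a double bond. N8 carries a second methyl group and the formal positive charge. N9, joined to N8 by a single bond, carries the formal negative charge and a trifluoroacetyl group, attached through its carbonyl carbon. The alkyne `C[C:4]#[C:6]SC` has C6 and C4 as its two triple-bonded carbons, with a methylthio group on C6, attached through sulfur, and a methyl group on C4. The new bonds pair the methyl-bearing chain end N1 with the sulfur-bearing carbon C6, and the acylated chain end N9 with the methyl-bearing carbon C4. The product `CS[C:6]1=[C:4](C)[N:9](C(=O)C(F)(F)F)[N:8](C)[N:1]1C` is a neutral five-membered ring made up of N1, N8, N9, C4 and C6, and it carries no formal charges. N1-N8 drops to a single bond. C6-C4, a triple bond in the alkyne, is a double bond in the ring.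

By reaction energy is meant the difference between the separate, relaxed molecules of the two sides; both levels are run on one set of geometries, from B3LYP-D3(BJ)/def2-SVP; electronic energies in the gas phase are used throughout. The reaction energy of this step is -67.3 kcal/mol at B3LYP-D3(BJ)/def2-SVP, -55.0 kcal/mol at B3LYP-D3(BJ)/def2-TZVP; the shift is +12.3 kcal/mol. In this class, with 413 steps counted, the shift has a median of +9.5 kcal/mol, eight of ten from +7.8 kcal/mol to +11.4 kcal/mol; this step, one of those counted, lies over that span. With a further step of this class in hand, add 9.5 kcal/mol to its reaction energy at B3LYP-D3(BJ)/def2-SVP to estimate the one at B3LYP-D3(BJ)/def2-TZVP, with a margin of 1.9 kcal/mol, that span's farthest reach from its median; it is the shift's spread that the margin measures: how near either level comes to the true value is another matter. Applied to this step, the rule turns -67.3 kcal/mol into -57.8 kcal/mol (plus 9.5 kcal/mol); the calculation at B3LYP-D3(BJ)/def2-TZVP has -55.0 kcal/mol, a gap of 2.8 kcal/mol, outside the margin.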